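How high a barrier stands in front of this ring closure? The step as drawn, labels on the reacting atoms: `C(F)(c1nc(OCCO)c(c(N(C(NCc2nnc(c(C)c2)-c2c(C(F)(F)F)nn(C)c2)=O)C[CH:3]=[CH2:5])[c:2]1)C)(F)F>>N1(C(NCc2cc(C)c(-c3c(nn(c3)C)C(F)(F)F)nn2)=O)C[C@H:3]([c:2]2c1c(c(OCCO)nc2C(F)(F)F)C)[CH2:5]`. The change drawn is an attack of an aryl radical on an allyl group that closes a five-membered ring.

Reading the drawing: C2 is the carbon of the pyridine ring with the open valence in the reactant. One ring neighbour of C2 carries the trifluoromethyl group, and the other carries the urea nitrogen. That same nitrogen holds the allyl group through its methylene link, and C3 is the inner alkene carbon of that group. Bonds: C3-C2 forms, and nothing is drawn as breaking. C5-C3 becomes single. In the product the open valence is drawn on C5, a methylene end on C3, and C3 is a stereocentre.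

Open questions for later me: how far apart are C3 and C2 at the saddle point? How much has C5-C3 stretched there?

The computed structure has a C3-C2 separation of 2.30 Å at the saddle point and C5-C3 measuring 1.35 Å at the saddle point. For comparison, the alkene has a C5-C3 separation of 1.33 Å at the start of the path. The closed ring has a C3-C2 separation of 1.53 Å in the path's last minimum, with a C5-C3 length of 1.48 Å at the end of the path.

Now the energies. For these, numbers mean gas-phase electronic energy, measured from the minimum on the reactant side. The energies and coordinates were taken from the neural network potential OrbMol v2.

How high is the climb, then? The computation shows a 1.5 kcal/mol barrier. And where does the reaction come out? This step carries a reaction energy of -33.4 kcal/mol, between the path's two minima. The path began from a single starting conformer. The potential mimics ωB97M-V/def2-TZVPD.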